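How high is the barrier that a benzene ring on a pyrrole nitrogen must cross to turn past its neighbours? The answer begins with the drawing.

`CC1(C)C[C@@](C)(C(N)=O)c2c1[c:9]([CH3:2])[n:6](-[c:7]1[cH:1]ccc[c:5]1[CH3:3])[c:10]2[CH3:4]`

A pyrrole ring is fused to a five-membered carbocycle, which holds a carbon with a pair of methyl groups and a carbon bearing a methyl and an amide group. N6 of the pyrrole is bonded to C7 of a benzene ring, and the motion is a rotation about N6-C7. What happens here is a biaryl-type turn through the plane. The pyrrole carbons bonded to N6 are C9 and C10, and the benzene carbons bonded to C7 are C1 and C5. Of the four atoms beside the axis, C9 bears a methyl group, C10 bears a methyl group, C5 bears a methyl group and C1 bears a hydrogen. In the flat form C9 lines up with C1, and C10 with C5. Both geometries and energies were computed with OrbMol v2 (a neural network potential).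

The forecast began from the drawing alone. The forecaster weighed the methyl groups around the axis against the lone hydrogen and took the rings to start almost at right angles, a little short of that because the surroundings of the axis were uneven. The meeting of the methyl groups was judged to govern the barrier, while the passage of a methyl group by the hydrogen was thought to cost far less. That cost was expected to be softened by the outward splay of substituents on a five-membered ring, by in-plane bending of the axis toward the hydrogen side, and by buckling of the rings and bending of the methyl groups. The fused carbocycle was taken to give little buttressing, and the amide and quaternary groups were placed too far away to matter beyond a small asymmetry. Little gain was foreseen from electronic overlap in the flat form, the nitrogen electrons being already committed to the pyrrole. The forecaster settled on a substantial barrier, somewhat under that of a comparable biaryl built from two six-membered rings.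

The calculation then supplies the numbers. The measure is gas-phase electronic energy, from the first minimum. The path passes through a saddle point 36.2 kcal/mol above the start. A single initial conformer lies behind the barrier. For the barrier the guess was 20.0 kcal/mol, 16.2 kcal/mol too low. Start and end carry the same drawing. The end minus the start is 0.0 kcal/mol, too little to call one the lower. The potential aims to copy ωB97M-V in def2-TZVPD.

The geometry follows the path in stages. The twist about N6-C7 goes from about 85° through 12° at the top of the barrier to about 85°. The forecast of 87° for the twist at the start was about 2° too wide. The dihedral angle C9-N6-C7-C5 is -177° at the top of the barrier. Two contacts mark the saddle point. At the top of the barrier, where C9 meets C1, H2···H1 is down to 1.93 Å. At the top of the barrier, where C10 meets C5, H4···H3 is down to 1.99 Å. The bond and the angle beside it complete the account. N6-C7 moves from 1.43 Å in the starting form to 1.44 Å at the top of the barrier and to 1.43 Å in the final form. The angle N6-C7-C5 is 119° in the starting form, 128° at the top of the barrier and 119° in the final form. Only this passage was computed, not the one that brings C9 past C5.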